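A blind forecast starts from what can be seen: the drawn structures, the bonds that change, the level and the medium, with no number of the calculation in view. The reaction is `CC[NH+:5](CC)[BH3-:3].C[C:2](C(F)(F)F)=[O:6]>>CC[N:5](CC)[BH2:3].C[C@@H:2](C(F)(F)F)[OH:6]`. The step drawn here, read from left to right, is a transfer of two hydrogens from an amine borane to a carbonyl group. Partner A is `[BH3-:3][NH+:5](CC)CC`, which bears B3, H3, N5 and H5, and partner B is `C[C:2](=[O:6])C(F)(F)F`, which bears C2 and O6. In partner A, N5 bears a positive formal charge and carries H5, while B3 bears a negative formal charge and carries H3. In partner B, C2 is doubly bonded to O6 and also carries a methyl group and a trifluoromethyl group. The drawing requires that H5-O6 and H3-C2 form, that H5-N5 and B3-H3 break, and that C2-O6 drops to a single bond.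

The forecaster reasoned that the trifluoromethyl group would make C2 a much better hydride acceptor than the carbon of an ordinary ketone. The forecaster argued that a weak boron-hydrogen bond and a charge-separated pair would be traded for strong carbon-hydrogen and oxygen-hydrogen bonds, so the transition state should be reached early along the path. The forecaster reasoned that the entropy penalty of a bimolecular step would work against the activated carbonyl group in setting the barrier. The forecaster pictured B3-H3 at the transition state as stretched moderately beyond its normal length, and it expected H5-O6 to remain well outside a covalent bond.

The calculation takes up the energies next. Unless something else is named, an energy here is a free energy (harmonic, 1 atm) at ωB97X-D/def2-TZVP on geometries from B3LYP-D3(BJ)/def2-SVP in the gas phase, and a barrier is counted from the separated molecules. Across the whole step the calculation gives a reaction energy in free energy (harmonic, 1 atm) between the separate, relaxed molecules of the two sides at ωB97X-D/def2-TZVP//B3LYP-D3(BJ)/def2-SVP in the gas phase that comes to -21.9 kcal/mol. To get there, the step has to cross a 14.1 kcal/mol barrier in free energy (harmonic, 1 atm) above the separated molecules at ωB97X-D/def2-TZVP//B3LYP-D3(BJ)/def2-SVP in the gas phase. The blind forecast of 22.0 kcal/mol for the barrier in free energy (harmonic, 1 atm) above the separated molecules at ωB97X-D/def2-TZVP//B3LYP-D3(BJ)/def2-SVP in the gas phase came out 7.9 kcal/mol too high.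

The geometry comes next, beginning at boron, where the path runs from B3-H3 measuring 1.23 Å at the reactant end of the path to B3-H3 measuring 1.38 Å at the transition state. The forecast of 1.38 Å for B3-H3 came out exactly right, which counts as a hit. At oxygen, the path ends with H5-O6 measuring 0.97 Å at the product end of the path, and the optimised saddle structure has H5-O6 measuring 1.46 Å at the transition state. The forecast of 1.55 Å for H5-O6 came out 0.09 Å too long, which counts as a hit. At nitrogen, the path runs from H5-N5 measuring 1.03 Å at the reactant end of the path to H5-N5 measuring 1.10 Å at the transition state. At carbon, the computed structures give H3-C2 measuring 1.37 Å and then H3-C2 measuring 1.11 Å at the product end of the path.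

Bringing the partners into this geometry has its price, and the electronic distortion energy of partner A at B3LYP-D3(BJ)/def2-SVP in the gas phase, 16.5 kcal/mol, and that of partner B, 16.1 kcal/mol, are about the same. Set against that cost is an electronic interaction energy of -39.6 kcal/mol between the two distorted partners at the transition state at B3LYP-D3(BJ)/def2-SVP in the gas phase. The frontier orbitals of the separate partners place the HOMO of partner A at -7.2 eV at B3LYP-D3(BJ)/def2-SVP and the LUMO of partner A at 0.8 eV at B3LYP-D3(BJ)/def2-SVP, along with the HOMO of partner B at -7.9 eV at B3LYP-D3(BJ)/def2-SVP and the LUMO of partner B at -1.7 eV at B3LYP-D3(BJ)/def2-SVP. Pairing them across the two molecules, the gap from the HOMO of partner B to the LUMO of partner A at B3LYP-D3(BJ)/def2-SVP, 8.7 eV, is larger than the gap from the HOMO of partner A to the LUMO of partner B at B3LYP-D3(BJ)/def2-SVP, 5.5 eV.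

The electrons are the remaining question. The charges are IAO charges and the bond orders are of Wiberg's kind, in the IAO basis, at B3LYP-D3(BJ)/def2-SVP. Boron moves from -0.36 e on B3 at the reactant end of the path to -0.16 e on B3 at the transition state, and oxygen moves from -0.38 e on O6 at the reactant end of the path to -0.55 e on O6 at the transition state. Between the molecules, partner A has given up 0.33 e of charge at the transition state, and partner B has taken up 0.33 e of charge at the transition state. Among the bonds to hydrogen, the optimised structure shows a B3-H3 bond order of 0.49 at the transition state and an H3-C2 bond order of 0.42, with an H5-N5 bond order of 0.66 and an H5-O6 bond order of 0.22. The two bonds between heavier atoms show a C2-O6 bond order of 1.39 and a B3-N5 bond order of 0.89. Around H3, B3-H3 stands at 49% of its change in bond order, and H3-C2 stands at 46% of its change in bond order. Around H5, H5-O6 stands at 23% of its change in bond order, and H5-N5 stands at 22% of its change in bond order. On average the four forming and breaking bonds stand at 35% of their change in bond order. The blind forecast that the transition state would be early holds: the saddle point is early.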